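A: Here is `[H]/[O+:12]=[C-:1]\[CH2:3][C:9](=O)OO>>O=[C:9](OO)[C:1]([OH:12])=[CH2:3]`, the first reaction, and here is `[H]/[N:11]=[C:2](C)/[CH:4]=[C:5](/O)[CH:14](N)O>>C/[C:2]([NH2:11])=[CH:4]/[C:5](O)=[C:14](\N)O`, the second reaction. Each drawing has one molecule on the left of the arrow and one on the right.

B: Start with the first reaction and name the groups around C1.

A: What goes in is `[H]/[O+:12]=[C-:1]\[CH2:3][C:9](=O)OO`. C1 is drawn with a formal negative charge and a double bond to O12, which bears a hydrogen and the formal positive charge. C1 has two neighbours, O12 and the methylene carbon C3. C3 in turn holds C9, the carbonyl carbon of a peroxy acid group: a double-bonded oxygen on one side, an oxygen-oxygen chain ending in a hydrogen on the other.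

B: Then C9 is the atom that moves. Follow its bonds.

A: C9-C3 breaks and C9-C1 forms, and the whole peroxy acid group goes along with C9 untouched. C1-C3 rises to a double bond, and C1-O12 drops to a single bond. The formal charges are gone in `O=[C:9](OO)[C:1]([OH:12])=[CH2:3]`: O12 is now a plain hydroxyl oxygen on C1, C3 is the terminal methylene carbon of an alkene, and the peroxy acid group is attached to the same carbon that bears the hydroxyl group.

B: Say which of C1, C3, C9 and O12 close the ring at the saddle point.

A: C1, C3 and C9 form a ring of three atoms there. O12 stands outside the ring, and its bond to C1 is the changing bond that the ring leaves out. All four bonds to hydrogen, one on O12, two on C3 and one at the end of the peroxy chain, are drawn alike on both sides of the arrow. All barriers here stand at ωB97M-V/def2-TZVP on geometries from B3LYP-D3(BJ)/def2-SVP in the gas phase; each barrier is counted from the minimum at the reactant end of the path. Temperature 298.15 K; zero-point and thermal terms from a frequency calculation at B3LYP-D3(BJ)/def2-SVP. The barrier of the first reaction, kind by kind, in kcal/mol: 27.4 (electronic energy), 26.4 (with zero-point energy), 26.1 (enthalpy), 26.8 (free energy, harmonic, 1 atm), 26.7 (free energy, low modes after Grimme, 1 M).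

B: Now the second reaction. Locate H14 and N11 in the chain.

A: The molecule is `[H]/[N:11]=[C:2](C)/[CH:4]=[C:5](/O)[CH:14](N)O`. N11 is an imine nitrogen with one hydrogen of its own, double-bonded to C2, and C2 also carries a methyl group. From C2 a single bond runs to C4, which has one hydrogen and is double-bonded to C5. C5 bears a hydroxyl group and is tied by a single bond to C14. C14 is a saturated carbon with an amino group, a hydroxyl group and H14.

B: H14 on C14 and N11 stand at the two ends of the chain. Describe the transfer.

A: C14-H14 breaks and N11-H14 forms. The reacting atoms N11, C2, C4, C5, C14 and H14 form a ring of six atoms at the saddle point. Along the chain the drawn bond orders change place: C14-C5 rises to a double bond, C5-C4 drops to a single bond, C2-C4 rises to a double bond, and C2-N11 drops to a single bond.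

B: Read me the groups in the product, starting from N11.

A: In `C/[C:2]([NH2:11])=[CH:4]/[C:5](O)=[C:14](\N)O` N11 is an amino nitrogen with two hydrogens, the former H14 among them. C2 and C4 make one alkene, C5 and C14 the other, with a single bond between them. C14 keeps its amino and hydroxyl groups and has no hydrogen left; C5 keeps its hydroxyl group and C2 its methyl group. The reactant drawing counts ten bonds to hydrogen: one on N11, three in the methyl group, one on C4, one in each of the two hydroxyl groups, two in the amino group, and the one that holds H14 on C14. From electronic energy to free energy, the second reaction's barrier in kcal/mol reads 28.8 (electronic energy), 25.2 (zero-point energy added), 25.0 (enthalpy), 25.6 (free energy, harmonic, 1 atm), 25.4 (free energy, low modes after Grimme, 1 M). From 1 atm to 1 M neither free-energy barrier moves: in each reaction one species becomes one saddle point. What is left of the last step once the standard state is set aside, -0.1 in the first reaction and -0.2 kcal/mol in the second, is the low modes' treatment after Grimme.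

B: Put the two side by side: a peroxy acid group travels in one, a hydrogen atom in the other.

A: In both drawings an atom leaves one carbon and lands on another atom of the same molecule, and double bonds are redrawn along the way. They part in what moves, in the ring, three atoms against six, and in the groups: a peroxy acid on one side, imine, enol, amino and methyl groups on the other. Going by the bonds that form and break, one or more of the bonds that form or break in the second reaction end at a hydrogen atom, in the first reaction none does; both start from one molecule and end as one.

B: Then compare the shift of the carbonyl carbon with the shift of the hydrogen.

A: For the carbon shift and the hydrogen shift, in electronic energy the second reaction's barrier is the higher by 1.4 kcal/mol; in free energy (low modes after Grimme, 1 M) the first reaction's is, by 1.3 kcal/mol: the order has turned round. Placing the carbon shift with its kin, among the 665 reactions from one molecule with no hydrogen among the atoms whose bonds form or break, whose changing bonds close a ring of three, the zero-point step has a median of -1.8 and its first and last tenth at -2.6 and -1.0 kcal/mol: the first reaction's, -1.0 kcal/mol, lies just at the last of these two tenths. Turning to the six-membered transfer, the second reaction's zero-point step, -3.6 kcal/mol, lies between the first and the last tenth of the 624 reactions from one molecule, where a hydrogen goes from carbon to nitrogen: median -3.9, first and last tenth -4.9 and -3.1 kcal/mol.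

B: C14-H14 breaks; keep it in view.

A: With both shifts in view, adding zero-point energy moves the second reaction's barrier by -3.6 and the first reaction's by -1.0 kcal/mol: the second reaction's step is the lower by 2.6 kcal/mol. Counted against the bonds to hydrogen in the drawings, above 2,500 cm-1 the first reaction has four modes in the reactant and four at the saddle point, the second ten and nine; in both the first count equals the number of bonds to hydrogen atoms.

B: C14-H14 breaks in the hydrogen transfer, and of the two zero-point steps the modes above 2,500 cm-1 give +0.4 in the first reaction and -4.4 kcal/mol in the second, 4.8 kcal/mol apart, the lower in the second reaction; all other modes together give -1.4 in the first and +0.8 kcal/mol in the second.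

A: For a carbon shift next to a hydrogen shift, as in 79 of 100 pairs of this kind, the reaction with a hydrogen among the atoms whose bonds form or break has the lower zero-point step. The modes above 2,500 cm-1 are the stretches of the bonds to hydrogen; in the second reaction the hydrogen whose bond breaks has no such stretch at the saddle point, and that stretch's zero-point energy comes off the barrier.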